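The question is which bonds change, and between which labelled atoms, when this diazo compound closes to its ring product. On the left of `CC(=O)c1ccc([C:2]([C:1](C)=[CH2:6])=[N+:8]=[N-:4])cc1>>CC(=O)c1ccc([C:2]2=[C:1](C)[CH2:6][N:4]=[N:8]2)cc1`, C2 bears the diazo group and a benzene ring with an acetyl group para to it, while C1, next to C2, bears a methyl group and the methylene end C6. The step drawn here, read from left to right, is a 1,5-electrocyclisation of a vinyldiazo compound to a 3H-pyrazole. In the diazo group, N8 is the inner nitrogen, bonded to C2 and drawn with the formal positive charge; N4 is the terminal nitrogen, drawn with the formal negative charge and bearing no other substituent. The atoms C6, C1, C2, N8 and N4 make an open chain of five, with C6 and N4 at its two ends. The new bond C6-N4 forms between these ends and closes a five-membered ring. One bond forms and none breaks as drawn. C6-C1 drops to a single bond, and C1-C2 rises to a double bond. The carbon-nitrogen bond at the diazo carbon is drawn double on the left and single on the right. Neither N4 nor N8 carries a formal charge in the product, where N4 has bonds to C6 and N8 alone. C6 carries two hydrogens and single bonds to C1 and N4 on the right, as the one saturated atom of the ring. One level serves throughout, B3LYP-D3(BJ)/def2-SVP, and the energies are electronic; every barrier is taken from the reactant at its lowest located minimum; a solvent model enters by single points alone, on the geometries optimised in the gas phase. From a conductor-like polarizable continuum model of acetonitrile to the SMD (solvation model based on density) continuum model of acetonitrile this step's barrier goes from 23.2 kcal/mol to 22.6 kcal/mol, a shift of -0.6 kcal/mol with the change of model. Among the steps counted for the class, 97 in all, the median shift of the barrier is -0.6 kcal/mol; eight of ten lie between -0.7 kcal/mol and -0.3 kcal/mol; this step is one of the counted; it lies within that span. For a further step that belongs to this class, to get the barrier in the SMD model of acetonitrile, take 0.6 kcal/mol off the one in the conductor-like model of acetonitrile, plus or minus 0.3 kcal/mol, the span's greatest distance from the median; what the margin covers is the shift's spread among the counted steps, not a model's error. Put to this step, the rule gives 23.2 kcal/mol less 0.6 kcal/mol, or 22.6 kcal/mol: to the tenth the barrier computed in the SMD model of acetonitrile; with nothing taken off the gap would be 0.6 kcal/mol.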